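`CC/[CH:7]=[CH:6]/[CH2:1][O:5][C:4](OC)=[CH2:9]`

Two bonds carry this rearrangement: C9-C7 forms and O5-C1 breaks. In the reactant `CC/[CH:7]=[CH:6]/[CH2:1][O:5][C:4](OC)=[CH2:9]` the methylene carbon C1 is attached to O5, and O5 is attached to C4, which also bears a methoxy group and the terminal methylene C9. On the other side of C1 stands the double bond C6-C7, with an ethyl group on C7. The remaining changes can be read from the drawn structures. C4-O5 rises to a double bond, and C9-C4 drops to a single bond. C1-C6 rises to a double bond, and C6-C7 drops to a single bond. The product `CC[C@H:7]([CH2:9][C:4](OC)=[O:5])[CH:6]=[CH2:1]` is thus a methyl ester with a stereocentre at C7 and a terminal vinyl group made of C6 and C1.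

At the saddle point the reacting atoms C1, C6, C7, C9, C4 and O5 form a ring of six atoms, and its shape is a chair. The saddle point and the minima on both sides were optimised at B3LYP-D3(BJ)/def2-SVP, and every other level discussed below is a single point on those structures.

What remains open is a matter of numbers. How high is the barrier at the level of the geometries? What do the other levels assign to the same step? A convention has to precede any value: unless something else is named, an energy here is an electronic energy at B3LYP-D3(BJ)/def2-SVP in the gas phase, and a barrier is counted from the reactant at its lowest located minimum.

On the question of height, with the saddle point and the minima on both sides kept as optimised at B3LYP-D3(BJ)/def2-SVP, the barrier in electronic energy above the reactant at its lowest located minimum in the gas phase comes to 20.1 kcal/mol at B3LYP-D3(BJ)/def2-SVP, 20.6 kcal/mol at B3LYP/6-31G(d), 22.3 kcal/mol at B3LYP/def2-SVP, 24.1 kcal/mol at ωB97X-D/6-311+G(d,p) and 26.2 kcal/mol at ωB97X-D/def2-SVP.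

The reaction energies deserve a paragraph of their own. At the level of the optimisation the step has a reaction energy in electronic energy between the separate, relaxed molecules of the two sides at B3LYP-D3(BJ)/def2-SVP in the gas phase that comes to -33.6 kcal/mol. The next level assigns a reaction energy in electronic energy between the separate, relaxed molecules of the two sides at B3LYP/6-31G(d)//B3LYP-D3(BJ)/def2-SVP in the gas phase that comes to -33.6 kcal/mol. For the third level the computed result is a reaction energy in electronic energy between the separate, relaxed molecules of the two sides at B3LYP/def2-SVP//B3LYP-D3(BJ)/def2-SVP in the gas phase that comes to -32.8 kcal/mol. The fourth level yields a reaction energy in electronic energy between the separate, relaxed molecules of the two sides at ωB97X-D/6-311+G(d,p)//B3LYP-D3(BJ)/def2-SVP in the gas phase that comes to -37.0 kcal/mol. The fifth level has a reaction energy in electronic energy between the separate, relaxed molecules of the two sides at ωB97X-D/def2-SVP//B3LYP-D3(BJ)/def2-SVP in the gas phase that comes to -36.0 kcal/mol.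

The shifts of the barrier come next, in the same order of levels. Set against B3LYP-D3(BJ)/def2-SVP, B3LYP/6-31G(d)//B3LYP-D3(BJ)/def2-SVP moves the barrier, counted from the reactant at its lowest located minimum, by 0.4 kcal/mol, which counts as about the same, both in electronic energy in the gas phase. The dispersion term has its own entry: at B3LYP-D3(BJ)/def2-SVP, in electronic energy, the D3(BJ) dispersion term lowers the barrier, counted from the reactant at its lowest located minimum, by 2.1 kcal/mol. Set against B3LYP-D3(BJ)/def2-SVP, ωB97X-D/6-311+G(d,p)//B3LYP-D3(BJ)/def2-SVP raises the barrier, counted from the reactant at its lowest located minimum, by 3.9 kcal/mol, both in electronic energy in the gas phase. Set against B3LYP-D3(BJ)/def2-SVP, ωB97X-D/def2-SVP//B3LYP-D3(BJ)/def2-SVP raises the barrier, counted from the reactant at its lowest located minimum, by 6.0 kcal/mol, both in electronic energy in the gas phase.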